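Two bonds form in `C/[N+:1]([CH2-:2])=[CH:5]/[C:7](C)=O.CC[C:9]#[C:3]C>>CC[C:9]1=[C:3](C)[CH2:2][N:1](C)[C@H:5]1[C:7](C)=O`, C5-C9 and C2-C3, and none breaks. As drawn, from left to right, this step is a 1,3-dipolar cycloaddition of an azomethine ylide to an alkyne. The ylide `[CH2-:2]/[N+:1](C)=[CH:5]\[C:7](C)=O` carries a formal positive charge on N1 and a formal negative charge on the methylene carbon C2. N1 also bears a methyl group and is doubly bonded to C5, and C5 holds one hydrogen and an acetyl group, attached through its carbonyl carbon C7. The alkyne `C[C:3]#[C:9]CC` has an internal triple bond: it joins C9, which bears an ethyl group, to C3, which bears a methyl group. The new bonds connect the two ends of the ylide to the two alkyne carbons, C5 to the ethyl-bearing end and C2 to the methyl-bearing end. The product `CC[C:9]1=[C:3](C)[CH2:2][N:1](C)[C@H:5]1[C:7](C)=O` is a neutral five-membered ring containing nitrogen, with no formal charges left. In it, C9-C3 is a double bond, and N1 and C5 are joined by a single bond. C5 is a stereocentre there, drawn with one configuration.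
One level serves throughout, B3LYP-D3(BJ)/def2-SVP, and the energies are electronic; each barrier stands above the separated molecules; nothing was optimised in a solvent model: the gas-phase geometries are kept, and the energy in such a model is computed on them as they are. The barrier of this step is 5.7 kcal/mol in the gas phase, 8.5 kcal/mol in a conductor-like polarizable continuum model of acetonitrile, and the shift is +2.8 kcal/mol. With 142 steps of this class counted, eight of ten shifts lie from +1.8 kcal/mol to +3.2 kcal/mol, around a median of +2.6 kcal/mol; this step is one of the counted; it lies within that span. For a further step that belongs to this class, the barrier in the gas phase plus 2.6 kcal/mol serves as the estimate of the one in the conductor-like model of acetonitrile, plus or minus 0.8 kcal/mol, the span's greatest distance from the median; the margin is as wide as the shift scatters in the class and says nothing of a model's accuracy. This step's barrier by the rule is 5.7 kcal/mol plus 2.6 kcal/mol, which is 8.3 kcal/mol, beside 8.5 kcal/mol computed in the conductor-like model of acetonitrile, a distance of 0.2 kcal/mol, inside the margin; had nothing been added, 2.8 kcal/mol would lie between the two.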